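`C[C:8](=[O:5])[C@H:7](c1ccccn1)[SiH3:2]>>C/[C:8]([O:5][SiH3:2])=[CH:7]\c1ccccn1`

`C[C:8](=[O:5])[C@@H:7](c1ccncc1)[SiH3:2]>>C/[C:8]([O:5][SiH3:2])=[CH:7]\c1ccncc1`

Taken from left to right as drawn, each of the two reactions is a 1,3-shift of a silyl group from carbon to oxygen.

One thing separates the 2-pyridyl member from the 4-pyridyl member: the place of the nitrogen in the pyridyl ring on C7. The left-hand side of each is a ketone. C8 is the carbonyl carbon, with a methyl group on it and a double bond to O5. Its neighbour C7 carries one hydrogen, the pyridyl ring and the silyl group, whose silicon is Si2. The right-hand side of each is a silyl enol ether. The bond changes are the same in both members: the Si2-O5 bond is new on the right-hand side, and the Si2-C7 bond is gone. C7-C8 rises to a double bond, and C8-O5 drops to a single bond. Now the group. The pyridyl ring sits directly on C7 on both sides, on an atom whose bonds change. Its nitrogen is further off. In the 2-pyridyl member the nitrogen is next to the ring carbon bonded to C7, two bonds from C7. In the 4-pyridyl member it stands opposite that ring carbon, four bonds from C7.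

Right-hand side less left-hand side, taken between the reactant and the product, each at its lowest located minimum: that is either member's reaction energy; neither the kind of energy nor the medium changes: each number is an electronic reaction energy in the gas phase; a difference of 1.0 kcal/mol or less is too close to call; above that, the lower reaction energy is the more negative or less positive one; structures are not part of the comparison: reactants and products are those optimised at B3LYP-D3(BJ)/def2-SVP for both levels. At B3LYP/def2-SVP the 2-pyridyl member shows a reaction energy of -12.0 kcal/mol, the 4-pyridyl member one of -10.6 kcal/mol; the difference comes to 1.4 kcal/mol, and the lower value belongs to the 2-pyridyl member. The 2-pyridyl member has a reaction energy of -9.3 kcal/mol at B3LYP-D3(BJ)/def2-SVP, the 4-pyridyl member one of -8.5 kcal/mol: too close to call, the difference being 0.8 kcal/mol. The 4-pyridyl member's reaction energy less the 2-pyridyl member's equals the energy of an exchange on paper, in which the 4-pyridyl member's reaction runs forwards and the 2-pyridyl member's backwards. The 2-pyridyl member's reaction energy shifts by +2.7 kcal/mol between B3LYP/def2-SVP and B3LYP-D3(BJ)/def2-SVP; the 4-pyridyl member's shifts by +2.1 kcal/mol: the difference goes from +1.4 kcal/mol to +0.8 kcal/mol, a change of 0.6 kcal/mol. For this class the count runs over 196 pairs, which draw on 185 reactions: this change of level shifts a reaction energy by 1.4 kcal/mol and the difference within a pair by 0.6 kcal/mol, median sizes; in eight pairs out of ten the difference changes by at most 1.4 kcal/mol; for the 156 pairs that can be ranked at B3LYP/def2-SVP, the ranking at B3LYP-D3(BJ)/def2-SVP is the same in 135, reversed in none and too close to call in 21; the pairs counted for the class include this pair. For a pair of the class that was not counted, take the difference at B3LYP-D3(BJ)/def2-SVP to be its value at B3LYP/def2-SVP: within 1.4 kcal/mol of that value eight times out of ten; the ranking is kept in 135 of 156 ranked pairs; a difference changes by 0.6 kcal/mol in the median, a reaction energy on its own shifts by 1.4 kcal/mol: at least twice as much; whether either level is right in itself, these counts do not say. For this pair the rule is off by 0.6 kcal/mol, a miss within the 1.4 kcal/mol that covers eight pairs in ten; the ranking that can be given at B3LYP/def2-SVP, with the 2-pyridyl member lower, is too close to call at B3LYP-D3(BJ)/def2-SVP.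

How often such an estimate holds was counted on some computed cases of the class; for further cases it may hold less often.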